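Notes to self, starting with the groups on and next to the reacting atoms, as drawn: `CC(=O)/[CH:4]=[N+:9](\C)[CH2-:5].NC(=O)[CH:6]=[CH2:1]>>CC(=O)[C@H:4]1[N:9](C)[CH2:5][C@H:6](C(N)=O)[CH2:1]1`. As drawn, from left to right, this step is a 1,3-dipolar cycloaddition of an azomethine ylide to an alkene.

The left side has two molecules. The dipole is `[CH2-:5]/[N+:9](C)=[CH:4]/C(C)=O`. Its carbon end C4 carries an acetyl group and one hydrogen, with the carbonyl carbon of that acetyl bonded straight to C4. N9, the middle atom, carries a methyl group and the formal positive charge. The other end, C5, is a methylene carbon with the formal negative charge and no substituent. The partner is acrylamide, `[CH2:1]=[CH:6]C(N)=O`. Its alkene carbon C6 bears the carbamoyl group and one hydrogen, while C1 is the unsubstituted methylene end of the carbon-carbon double bond.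

The right side is one molecule, `CC(=O)[C@@H:4]1[CH2:1][C@@H:6](C(N)=O)[CH2:5][N:9]1C`, a saturated five-membered ring with one nitrogen. Going round it, the atoms run N9, C4, C1, C6, C5. Two bonds form, C4-C1 and C5-C6, and no atom pair present on the left comes apart. C1-C6 drops to a single bond, and the carbon-nitrogen double bond of the dipole is drawn single in the product. Both formal charges are gone from the drawing, and C4 and C6 are drawn as stereocentres.

The geometries, the harmonic frequencies and the energies all come from one level, B3LYP-D3(BJ)/def2-SVP in the gas phase; both reaction energies are taken between the separate, relaxed molecules of the two sides, the reactant side's energy being taken off the product side's; in this class two molecules become one. The correction of this step is +5.2 kcal/mol: its reaction energy is -54.8 kcal/mol in electronic energy and -49.6 kcal/mol with zero-point energy. Zero-point energy is what vibrations hold even at absolute zero; where two molecules join, part of their translation and rotation turns into new vibrations, which add to the product side's zero-point energy. Across all classes, over 22,029 computed steps in which two molecules become one (none larger than 28 non-hydrogen atoms), the corrections have their median at +4.5 kcal/mol; +3.4 kcal/mol to +5.6 kcal/mol holds four in five; for a step whose class is not counted, that gives: electronic reaction energy plus 4.5 kcal/mol, margin 1.1 kcal/mol. That count is mostly of cycloadditions, though, and a whole class of any kind can lie outside its margin. +5.2 kcal/mol is the median correction of 449 counted steps of this one class; four in five of them lie from +4.6 kcal/mol to +6.3 kcal/mol; this step's own correction lies inside that range. To estimate the reaction energy with zero-point energy of a further step of this class, add 5.2 kcal/mol to its electronic reaction energy and allow 1.1 kcal/mol (how far that range reaches from its median); neither margin says how accurate a reaction energy is at this level: each measures the spread of the correction. Here the rule by the count of molecules yields -50.3 kcal/mol and the calculation -49.6 kcal/mol: a gap of 0.7 kcal/mol, inside that rule's margin of 1.1 kcal/mol. The class's rule on this step: -54.8 kcal/mol plus 5.2 kcal/mol gives -49.6 kcal/mol, which is the computed value to the tenth; the nearer estimate is the class's.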